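Here is the step as it stands on the board: `C=CC[N+:5](=[CH2:8])[O-:4].C1CC1[CH:9]=[CH2:6]>>C=CC[N:5]1[CH2:8][CH2:6][C@H:9](C2CC2)[O:4]1`. As drawn, from left to right, this step is a 1,3-dipolar cycloaddition of a nitrone to an alkene. What sits at the reacting atoms? Start with the nitrone on the left. You find the formal positive charge on its nitrogen, N5, which also bears an allyl group. C8, double-bonded to N5, is a bare methylene end, with two hydrogens and no substituent. O4 carries the formal negative charge. Now take the alkene. At one end you have C6, a second bare methylene end. At the other end you have C9, which bears one hydrogen and a cyclopropyl group, a ring of three carbons.

And the right-hand side? You see one neutral molecule, with a saturated five-membered ring that holds N5, C8, C6, C9 and O4. What is new there? Two bonds form: C8-C6 joins the two methylene ends, and O4-C9 joins the oxygen to the carbon that bears the cyclopropyl group. What is gone? Two double bonds: C8-N5 drops to a single bond, and C6-C9 drops to a single bond. The two formal charges are gone as well. And C9? In the product it is a stereocentre, drawn with one configuration.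

A reaction energy here is the product side's energy less the reactant side's, taken between the separate, relaxed molecules of the two sides; everything here is at B3LYP-D3(BJ)/def2-SVP in the gas phase, the geometries and harmonic frequencies too; throughout this class two molecules become one. For this step the calculation gives a reaction energy of -32.2 kcal/mol in electronic energy and of -27.8 kcal/mol with zero-point energy: its correction is +4.4 kcal/mol. The correction is a change in zero-point energy, the energy that every vibration keeps even at absolute zero: one molecule made from two has more vibrations than the two had together. Over 22,029 computed steps of every class in which two molecules become one (up to 28 non-hydrogen atoms), the corrections centre on a median of +4.5 kcal/mol, with four in five between +3.4 kcal/mol and +5.6 kcal/mol; without a class to go by, the estimate is the electronic reaction energy plus 4.5 kcal/mol, give or take 1.1 kcal/mol. That margin comes from the classes counted, most of them cycloadditions, and holds less often outside them. Within the class, over 494 counted steps, the correction has its median at +4.2 kcal/mol; +3.6 kcal/mol to +4.7 kcal/mol holds four of five; the step told here stands inside that range. On a further step of the class the estimate of the reaction energy with zero-point energy is its electronic reaction energy plus 4.2 kcal/mol, give or take 0.6 kcal/mol, as far as that range reaches from the median; what the margin covers is the correction's spread, not the error of a reaction energy. Worked on this step, the rule by the count of molecules gives -27.7 kcal/mol; computed: -27.8 kcal/mol; 0.1 kcal/mol apart, inside the count's margin of 1.1 kcal/mol. By the class's median, -32.2 kcal/mol plus 4.2 kcal/mol, the estimate for this step is -28.0 kcal/mol: a gap of 0.2 kcal/mol to the computed -27.8 kcal/mol, inside the class's margin of 0.6 kcal/mol; on this step the rule by the count of molecules is the closer of the two.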